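On seeing `n1c(Cl)cc(c[c:5]1[Cl:7])C(c1c(CC)oc2ccccc12)=O.c1ccc[n-:4]1>>c1(Cl)n[c:5](cc(c1)C(=O)c1c2c(oc1CC)cccc2)-[n:4]1cccc1.[Cl-:7]`, the forecaster thought the ring was strongly activated. The drawing shows an attack by an anionic nucleophile at an aromatic carbon that carries a halogen. What has to be known about that ring? The forecaster reasoned that the ring nitrogen beside C5 could hold negative charge. It thought the second chlorine should withdraw electrons from the ring. It also judged that the ketone would add overall electron demand.

What has to be known about the attacking anion? The forecaster judged the pyrrolide a moderate nucleophile with its charge spread over the ring. It reasoned that the associated partners would have to reorient and would give up some of their binding. It expected a small entropy penalty as well.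

Which of the two bonds should set the height? The forecaster reasoned that chloride would be a far better leaving group than pyrrolide in the gas phase. It concluded that loss of chloride should be almost free once the nitrogen was bonded. It expected the approach of the nucleophile to be the highest point. It pictured a new bond to the nitrogen that would be long at the saddle point. It expected C5-Cl7 to be stretched moderately beyond its normal length. The forecaster inferred one value for the barrier and one length for each of the two bonds.

Before any energy can be weighed, the ground has to be fixed: the zero is the two partners' complex, in gas-phase free energy (1 atm, 298 K, low modes after Grimme). A neural network potential named OrbMol v2 produced energies and structures.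

How high does the barrier lie, then? The step comes out with a barrier of 8.8 kcal/mol. The blind guess of 14.0 kcal/mol for the barrier was 5.2 kcal/mol too high. What energy belongs to the step as a whole? The calculation assigns it a -42.0 kcal/mol reaction energy between the two end minima, where the products remain together as one complex. One arrangement and conformer of the partners was followed, and a lower one is not ruled out.

Now the geometry, and with it a measure of bonding: charges and Wiberg bond orders were computed with GFN2-xTB. How close has the nitrogen come to C5? The optimised product has C5-N4 of length 1.40 Å at the end of the path, and the saddle point has C5-N4 measuring 2.07 Å at the saddle. The guess of 1.88 Å for C5-N4 came out 0.19 Å too short. What bonding goes with that distance? The same structure shows a C5-N4 bond order of 0.35.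

And what has to be known about the bond to chlorine? The saddle point carries a C5-Cl7 bond order of 0.92. What of its length? The reactant shows C5-Cl7 of length 1.74 Å at the reactant end of the path, and the saddle point shows C5-Cl7 at 1.77 Å in the transition state. The forecast of 1.97 Å for C5-Cl7 was 0.20 Å too long. The potential stands in for ωB97M-V in def2-TZVPD. The energy of the saddle point was lowered by three tenths of a kcal/mol, to match DFT on like steps.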